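`C[CH2:3][OH:5].COC(=O)OC[C:2](C)=[O:4]`

I start with the groups. C3 carries a methyl group, the hydrogen H3 and the hydroxyl oxygen O5, and O5 carries H5. C2 is a carbonyl carbon with the oxygen O4. It has a methyl group on one side and, on the other, a methylene joined to a methyl carbonate. I write the step down: `C[CH2:3][OH:5].COC(=O)OC[C:2](C)=[O:4]>>C[CH:3]=[O:5].COC(=O)OC[C@H:2](C)[OH:4]`. As drawn, from left to right, this step is an uncatalysed transfer of two hydrogens from an alcohol to a carbonyl group. H3 goes from C3 to C2, and H5 goes from O5 to O4. So H3-C3 and O5-H5 break, while H3-C2 and H5-O4 form. C3-O5 rises to a double bond and C2-O4 drops to a single bond.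

What would one expect from this? The forecaster pictured both hydrogens moving in one concerted motion. It reasoned that H3 would move with hydride character and H5 with proton character. The forecaster judged that the alkoxy oxygen beside the methylene would make C2 a somewhat better hydride acceptor. It concluded that two neutral closed-shell molecules would still have to distort both partners, with no metal or acid to help them. The forecaster reasoned that trading a primary alcohol and a ketone for an aldehyde and a secondary alcohol would be slightly uphill. It argued that the substituent near C2 would offset part of that. It concluded that the step would be slightly endothermic.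

Now I need energies. Unless the sentence names something else, read every energy as electronic energy at ωB97M-V/def2-TZVP on geometries from B3LYP-D3(BJ)/def2-SVP in the gas phase and every barrier as measured from the separated molecules. The calculation arrives at a barrier that comes to 28.9 kcal/mol in electronic energy above the separated molecules at ωB97M-V/def2-TZVP//B3LYP-D3(BJ)/def2-SVP in the gas phase. The blind forecast of 42.0 kcal/mol for the barrier in electronic energy above the separated molecules at ωB97M-V/def2-TZVP//B3LYP-D3(BJ)/def2-SVP in the gas phase came out 13.1 kcal/mol too high.

I keep the structures and change the method. On the geometries optimised at B3LYP-D3(BJ)/def2-SVP, the saddle point's and those of the minima on both sides, the barrier in electronic energy above the separated molecules in the gas phase comes to 20.1 kcal/mol at B3LYP-D3(BJ)/def2-SVP, 18.0 kcal/mol at PBE0-D3(BJ)/def2-SVP, 22.0 kcal/mol at PBE0-D3(BJ)/def2-TZVP, 28.0 kcal/mol at ωB97X-D/6-311+G(d,p) and 28.9 kcal/mol at ωB97M-V/def2-TZVP. I take each one in turn against the method that made the geometries. First, going from B3LYP-D3(BJ)/def2-SVP to PBE0-D3(BJ)/def2-SVP//B3LYP-D3(BJ)/def2-SVP, in electronic energy in the gas phase, lowers the barrier, counted from the separated molecules, by 2.1 kcal/mol. Next, going from B3LYP-D3(BJ)/def2-SVP to PBE0-D3(BJ)/def2-TZVP//B3LYP-D3(BJ)/def2-SVP, in electronic energy in the gas phase, raises the barrier, counted from the separated molecules, by 1.9 kcal/mol. Then, going from B3LYP-D3(BJ)/def2-SVP to ωB97X-D/6-311+G(d,p)//B3LYP-D3(BJ)/def2-SVP, in electronic energy in the gas phase, raises the barrier, counted from the separated molecules, by 7.9 kcal/mol.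

Continuum media come last, two models for each of two solvents. Going from the gas phase to a conductor-like polarizable continuum model of acetonitrile at B3LYP-D3(BJ)/def2-SVP, in electronic energy, raises the barrier, counted from the separated molecules, by 2.3 kcal/mol, and going from the gas phase to the SMD (solvation model based on density) continuum model of acetonitrile at B3LYP-D3(BJ)/def2-SVP, in electronic energy, raises the barrier, counted from the separated molecules, by 1.7 kcal/mol. Going from the gas phase to a conductor-like polarizable continuum model of toluene at B3LYP-D3(BJ)/def2-SVP, in electronic energy, raises the barrier, counted from the separated molecules, by 1.3 kcal/mol, and going from the gas phase to the SMD (solvation model based on density) continuum model of toluene at B3LYP-D3(BJ)/def2-SVP, in electronic energy, raises the barrier, counted from the separated molecules, by 1.2 kcal/mol.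

Where does the step lead? The path has a reaction energy that comes to 2.8 kcal/mol in electronic energy between the minima at the two ends of the path at ωB97M-V/def2-TZVP//B3LYP-D3(BJ)/def2-SVP in the gas phase. It also has a reaction energy that comes to 3.8 kcal/mol in electronic energy between the minima at the two ends of the path at B3LYP-D3(BJ)/def2-SVP in the gas phase. The two sides show a reaction energy that comes to -0.1 kcal/mol in electronic energy between the separate, relaxed molecules of the two sides at ωB97M-V/def2-TZVP//B3LYP-D3(BJ)/def2-SVP in the gas phase. The blind forecast of 2.0 kcal/mol for the reaction energy in electronic energy between the separate, relaxed molecules of the two sides at ωB97M-V/def2-TZVP//B3LYP-D3(BJ)/def2-SVP in the gas phase came out 2.1 kcal/mol too high.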